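`C[n:5]1[c:7](O)[c:9](N)[nH][c:8]1=O`

At the saddle point the reacting atoms N5, C7, C9 and C8 form a ring of four atoms, and every bond that changes in this step lies on it. The starting material `C[n:5]1[c:7](O)[c:9](N)[nH][c:8]1=O` is a five-membered ring. In it N5 bears a methyl group and is bonded to C7 and to C8. C7 carries a hydroxyl group, C9 an amino group, and C8 is the carbonyl carbon, joined on its other side to the ring nitrogen that bears a hydrogen. That nitrogen is in turn bonded to C9. In the product `C/[N:5]=[C:7](\O)[C:9]1(N)N[C:8]1=O` the five-membered ring is gone. N5-C8 breaks, so N5 leaves the carbonyl carbon and stays attached to C7 alone within the old ring. C8-C9 forms, so C8, C9 and the hydrogen-bearing nitrogen make up a three-membered ring that keeps the carbonyl group. C9 still holds its amino group and now carries the C7 unit as a side chain. The carbonyl carbon has thus moved from N5 to C9, across the C7 atom that joins them.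

How high is the saddle point of such a shift, and how much does the number depend on the level at which the energy is taken? A convention is needed at this point: barriers are counted from the minimum at the reactant end of the path; unless something else is named they are given in electronic energy, in the gas phase, at B3LYP-D3(BJ)/def2-SVP. The geometries come from that level, and for them the calculation gives a 72.7 kcal/mol barrier in electronic energy above the minimum at the reactant end of the path at B3LYP-D3(BJ)/def2-SVP in the gas phase. The other levels are single points, taken in the order of their names. The calculation gives a 72.5 kcal/mol barrier in electronic energy above the minimum at the reactant end of the path at B3LYP/def2-SVP//B3LYP-D3(BJ)/def2-SVP in the gas phase. Next comes a 74.7 kcal/mol barrier in electronic energy above the minimum at the reactant end of the path at M06-2X/def2-TZVP//B3LYP-D3(BJ)/def2-SVP in the gas phase. The remaining level yields a 73.1 kcal/mol barrier in electronic energy above the minimum at the reactant end of the path at ωB97M-V/def2-TZVP//B3LYP-D3(BJ)/def2-SVP in the gas phase.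

How does the three-membered ring product stand against the starting ring? With the geometry's own level the calculation gives a 41.1 kcal/mol reaction energy in electronic energy between the minima at the two ends of the path at B3LYP-D3(BJ)/def2-SVP in the gas phase. The single points give a 40.7 kcal/mol reaction energy in electronic energy between the minima at the two ends of the path at B3LYP/def2-SVP//B3LYP-D3(BJ)/def2-SVP in the gas phase. They give also a 39.7 kcal/mol reaction energy in electronic energy between the minima at the two ends of the path at M06-2X/def2-TZVP//B3LYP-D3(BJ)/def2-SVP in the gas phase. The list closes with a 38.9 kcal/mol reaction energy in electronic energy between the minima at the two ends of the path at ωB97M-V/def2-TZVP//B3LYP-D3(BJ)/def2-SVP in the gas phase.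

The shifts of the barrier come in the same order. Set against B3LYP-D3(BJ)/def2-SVP, B3LYP/def2-SVP//B3LYP-D3(BJ)/def2-SVP moves the barrier, counted from the minimum at the reactant end of the path, by 0.2 kcal/mol, which counts as about the same, both in electronic energy in the gas phase. Set against B3LYP-D3(BJ)/def2-SVP, M06-2X/def2-TZVP//B3LYP-D3(BJ)/def2-SVP raises the barrier, counted from the minimum at the reactant end of the path, by 2.0 kcal/mol, both in electronic energy in the gas phase. Set against B3LYP-D3(BJ)/def2-SVP, ωB97M-V/def2-TZVP//B3LYP-D3(BJ)/def2-SVP moves the barrier, counted from the minimum at the reactant end of the path, by 0.4 kcal/mol, which counts as about the same, both in electronic energy in the gas phase.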